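For the step `COC(=O)[C:7](/[CH:8]=[N:1]/c1ccncc1)=[N+:5]=[N-:6]>>COC(=O)[c:7]1[cH:8][n:1](-c2ccncc2)[n:6][n:5]1`, which bonds change, what barrier does each of two kinds of calculation give, and what carries over to a next step of the class?

The bond to be made is N1-N6, between the imine nitrogen and the terminal nitrogen of the diazo group, and the three bonds to be rewritten are N1-C8 and C7-N5, which drop to single bonds, and C8-C7, which rises to a double bond. As drawn, from left to right, this step is a ring closure of an alpha-diazoimine to a 1,2,3-triazole.

In the reactant, C7 is the diazo carbon: it is double-bonded to N5, carries the methyl ester group and is singly bonded to C8. N5 bears the formal positive charge and N6 the formal negative charge. C8 carries a hydrogen and is double-bonded to N1, and N1 carries a pyridine ring, joined through the ring carbon opposite the pyridine nitrogen. The five atoms N6, N5, C7, C8 and N1 make an open chain with N6 and N1 at its ends.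

In the product these five atoms make up a new five-membered ring, closed by N1-N6, and the formal charges are gone. N1 now bears C8, N6 and the pyridyl ring; C7 bears N5, C8 and the ester group; C8 bears C7, N1 and its hydrogen; N5 and N6 are bare ring nitrogens.

On geometries from B3LYP-D3(BJ)/def2-SVP throughout: electronic energies in the gas phase, with barriers from the reactant at its lowest located minimum. This step's barrier is 8.3 kcal/mol at B3LYP/def2-SVP and 7.7 kcal/mol at B3LYP-D3(BJ)/def2-SVP: it moves by -0.6 kcal/mol. For that change the class's median is -0.6 kcal/mol over 80 steps computed alike; eight of ten lie between -1.1 kcal/mol and +0.1 kcal/mol; this step lies inside that span. Here the allowance outweighs the class's median move, -0.6 kcal/mol; what carries over to a next step computed alike is the barrier at B3LYP/def2-SVP plus the class's median, with an allowance of 0.7 kcal/mol, as an estimate of the barrier at B3LYP-D3(BJ)/def2-SVP: eight of ten or more of the counted steps lay inside. On this step itself the barrier at B3LYP/def2-SVP lies 0.6 kcal/mol from the one at B3LYP-D3(BJ)/def2-SVP; the median added brings it to 7.7 kcal/mol, 0.0 kcal/mol away: within the allowance. The 80 steps counted include this step.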